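Both paths you will meet today start from the same structure, `CC[C:4]1=[CH:5][CH2:9][C:6](=O)[O:7][C@@H:1]1c1ccccc1`, and they break the same bonds. Look at its ring: six atoms, one of them oxygen, with an ester group built into it and one carbon-carbon double bond. Now walk round it with the labels. C1 carries the phenyl group and a hydrogen, and it is bonded to the ring oxygen O7. O7 is bonded to the carbonyl carbon C6, C6 to the methylene carbon C9, and C9 to C5. C5 is double-bonded to C4, and C4, which holds the ethyl group, is bonded back to C1.

What has to happen when this ring comes apart? Two bonds break: C1-O7 and C9-C6. O7-C6 rises to a double bond, and C6 leaves with its two oxygens as a molecule of carbon dioxide. Which atoms stay behind in the chain? C9, C5, C4 and C1, in that row. C9-C5 rises to a double bond, C4-C1 rises to a double bond, and C5-C4 drops to a single bond. The ethyl group is a bystander: none of its bonds change. For the Z-alkene path, the whole change as drawn is `CC[C:4]1=[CH:5][CH2:9][C:6](=O)[O:7][C@@H:1]1c1ccccc1>>CC/[C:4]([CH:5]=[CH2:9])=[CH:1]/c1ccccc1.O=[C:6]=[O:7]`.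

Where, then, is the fork? It lies at the new double bond C4-C1. The phenyl group on C1 can end up on either side of that bond, and this gives the two paths their names: the Z-alkene path leads to `C=C/C(=C\c1ccccc1)CC`, the E-alkene path to `C=C/C(=C/c1ccccc1)CC`. Three questions are open. How do the two breaking bonds stand at each transition state? How high is each barrier? And what tells the two transition states apart?

Bond orders are Wiberg bond orders in the IAO basis and charges are IAO charges, at B3LYP-D3(BJ)/def2-SVP. Where on each path does the saddle point stand? The transition state is central in both paths. Take the Z-alkene path: which of the two breaking bonds has moved further? At the Z-alkene transition state, C1-O7 is further along than C9-C6. Put the same question to the E-alkene path, and the calculation answers that at the E-alkene transition state, C9-C6 is less advanced than C1-O7.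

Now for the heights, and you need one convention for them: what follows is electronic energy at ωB97M-V/def2-TZVP on geometries from B3LYP-D3(BJ)/def2-SVP in the gas phase wherever nothing else is named, with each barrier counted from the reactant at its lowest located minimum. Set the two paths side by side and you find that going from the E-alkene path to the Z-alkene path raises the barrier in electronic energy above the reactant at its lowest located minimum at ωB97M-V/def2-TZVP//B3LYP-D3(BJ)/def2-SVP in the gas phase by 4.5 kcal/mol, from 42.2 kcal/mol to 46.7 kcal/mol. What is the verdict on the fork? The E-alkene path is favoured over the Z-alkene path, of the paths computed.

What, then, tells the two transition states apart? Start with the progress of the breaking bonds and the charges on the reacting atoms. The two paths are about the same in the share of its change in bond order that C9-C6 has made, the share of its change in bond order that C1-O7 has made, the charge on C9, the charge on C1, the charge on O7 and the charge on C6, all at the transition state. What about the two ends of the paths, the alkenes with their carbon dioxide? The reaction energy in electronic energy between the separate, relaxed molecules of the two sides at ωB97M-V/def2-TZVP//B3LYP-D3(BJ)/def2-SVP in the gas phase on the E-alkene path, 2.6 kcal/mol, and that on the Z-alkene path, 3.1 kcal/mol, are about the same. And the barriers at the geometry's own level of theory? The barrier in electronic energy above the reactant at its lowest located minimum at B3LYP-D3(BJ)/def2-SVP in the gas phase on the Z-alkene path, 38.6 kcal/mol, is higher than that on the E-alkene path, 35.2 kcal/mol.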